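`CCC[C:6]1=[C:7](C(F)(F)F)[C@H:9]2CC[C@@H:1]1[C:4]2=[O:8]>>CCC[C:6]1=[CH:1]CC[CH:9]=[C:7]1C(F)(F)F.[C-:4]#[O+:8]`

`N#CC[C:6]1=[C:7](C(F)(F)F)[C@@H:9]2CC[C@H:1]1[C:4]2=[O:8]>>N#CC[C:6]1=[CH:1]CC[CH:9]=[C:7]1C(F)(F)F.[C-:4]#[O+:8]`

As drawn, from left to right, either reaction is a cheletropic loss of carbon monoxide from a cyclic ketone to a diene.

The two reactants differ in one group: the propyl member carries a propyl group on C6, and the cyanomethyl member carries a cyanomethyl group on that atom. Each reactant is a bicyclic ketone, a six-membered carbon ring with one carbon-carbon double bond, spanned by a one-carbon carbonyl bridge. The ring double bond joins C6 and C7. C7 bears a trifluoromethyl group and is bonded to the bridgehead carbon C9, while C6 is bonded to the other bridgehead carbon, C1. The carbonyl carbon C4, double-bonded to O8, links C1 and C9. In both reactions two bonds break, C9-C4 and C1-C4, and none forms. C4 and O8 leave as carbon monoxide, in which C4-O8 is a triple bond. In the remaining ring, C9-C7 rises to a double bond, C6-C1 rises to a double bond, and C7-C6 drops to a single bond. The varied group stands on C6, an atom that breaks no bond and is directly bonded to C1, one of the two carbons whose bond to C4 is lost. The other product is a cyclohexadiene carrying the varied group on C6 and the trifluoromethyl group on C7.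

Either member's barrier starts from the reactant at its lowest located minimum; the level and the medium stay the same throughout: B3LYP-D3(BJ)/def2-SVP, in the gas phase; one set of geometries, from B3LYP-D3(BJ)/def2-SVP, serves both kinds of energy, and the harmonic frequencies come from there too; which barrier is the lower is said only for gaps over 1.0 kcal/mol; zero-point-corrected means that the zero-point energy of the harmonic vibrations is added to the electronic energy. The propyl member's barrier stands at 35.7 kcal/mol and the cyanomethyl member's at 34.1 kcal/mol in electronic energy; between the two lies a gap of 1.6 kcal/mol, the cyanomethyl member being the lower. The barriers in the zero-point-corrected energy are 33.1 kcal/mol for the propyl member and 31.5 kcal/mol for the cyanomethyl member; the cyanomethyl member's is the lower by 1.6 kcal/mol. The change from electronic energy to the zero-point-corrected energy moves the propyl member's barrier by -2.6 kcal/mol and the cyanomethyl member's by -2.6 kcal/mol: taken as the cyanomethyl member's barrier less the propyl member's, the gap is -1.6 kcal/mol before the change and after, no move to the tenth. For the 320 pairs counted in this class, which 264 reactions make up, by size, the median move is 2.6 kcal/mol for a barrier and 0.1 kcal/mol for a gap, and eight gaps of ten move by 0.2 kcal/mol or less; among the 131 pairs with a called gap in electronic energy the order is the same in the zero-point-corrected energy for 125, the other way round for none and too close to call for 6; this pair is among those counted. Where a further pair of the class comes in, the gap in the zero-point-corrected energy is estimated as the gap in electronic energy, plus or minus 0.2 kcal/mol in eight cases of ten; against a gap's 0.1 kcal/mol, a barrier's own median move is 2.6 kcal/mol: twice as much or more; these numbers leave aside how near the harmonic treatment comes to the truth. Here the gap moves by 0.0 kcal/mol and so lies within the 0.2 kcal/mol that eight of ten keep; the pair's order holds: the cyanomethyl member has the lower barrier in electronic energy and in the zero-point-corrected energy.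

How often such an estimate holds was counted on some computed cases of the class; for further cases it may hold less often.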